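What can be read off the drawings before anything is computed? The ring of `C[C@@H:7]1[CH:4]=[C:3](Br)[CH2:6][C:2](=O)[O:5]1` runs through O5, C2, C6, C3, C4 and C7, with a methyl group on C7, a carbonyl oxygen on C2 and a bromine on C3. In `C[C@H:7]1[CH:4]=[C:3](c2ccc(Cl)cc2)[CH2:6][C:2](=O)[O:5]1` a 4-chlorophenyl group stands on C3 in place of the bromine. The step itself is `C[C@@H:7]1[CH:4]=[C:3](Br)[CH2:6][C:2](=O)[O:5]1>>C/[CH:7]=[CH:4]/[C:3](Br)=[CH2:6].O=[C:2]=[O:5]`. C6-C2 breaks and C7-O5 breaks, carbon dioxide leaves, and a diene remains. C6-C3 rises to a double bond, C4-C7 rises to a double bond, C2-O5 rises to a double bond, and C3-C4 drops to a single bond. C3 keeps both ring neighbours, so the varied group stands next to C6, on the carbon where the ring double bond changes partner.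

What should the exchange do? The forecaster reasoned that positive character would build over the allylic unit C7-C4-C3. It thought an aryl ring should stabilise that character through overlap of its pi system. The forecaster argued that the inductive withdrawal of bromine would work against positive character on C3. It expected the 4-chlorophenyl member to have the lower barrier. The forecaster reasoned that the aryl effect should partly cancel because the ring would also be conjugated in the reactant. It judged that a gap would remain.

Energies are given in electronic energy at ωB97M-V/def2-TZVP//B3LYP-D3(BJ)/def2-SVP in the gas phase, unless something else is named, and a barrier is counted from the reactant at its lowest located minimum. On the order of the two members, the blind forecast that the 4-chlorophenyl member would have the lower barrier holds: the barrier in electronic energy above the reactant at its lowest located minimum at ωB97M-V/def2-TZVP//B3LYP-D3(BJ)/def2-SVP in the gas phase for the 4-chlorophenyl member, 37.7 kcal/mol, is lower than that for the bromo member, 41.0 kcal/mol. The blind forecast of 2.0 kcal/mol for the gap by which the 4-chlorophenyl member would lie below the other, both barriers taken in electronic energy above the reactant at its lowest located minimum at ωB97M-V/def2-TZVP//B3LYP-D3(BJ)/def2-SVP in the gas phase, came out 1.3 kcal/mol too small, which counts as a hit. For the exchange at C3, the barrier in electronic energy above the reactant at its lowest located minimum at ωB97M-V/def2-TZVP//B3LYP-D3(BJ)/def2-SVP in the gas phase of the 4-chlorophenyl member lies 3.3 kcal/mol below that of the bromo member.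

That settles the energies, yet what has to be known about the transition states themselves? By bond order is meant the Wiberg bond order in the IAO basis, by charge the IAO charge, at B3LYP-D3(BJ)/def2-SVP. Which of the two breaking bonds has come further in each member? C7-O5 is further along than C6-C2 at the transition state of the bromo member; at the transition state of the 4-chlorophenyl member, C7-O5 is further along than C6-C2. How evenly do the two bonds change? The synchronicity at the transition state of the 4-chlorophenyl member, 0.54, is smaller than that at the transition state of the bromo member, 0.62. Is there any difference in overall progress, or in the charges on the reacting ring atoms? The two members are about the same in the mean share of their change in bond order that the two breaking bonds have made, the charge on C6, the charge on C7, the charge on O5 and the charge on C2, all at the transition state. Where on the path does the saddle point stand? The transition state is central in both members.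

Where does the step end, once the two molecules have separated? The reaction energy in electronic energy between the separate, relaxed molecules of the two sides at ωB97M-V/def2-TZVP//B3LYP-D3(BJ)/def2-SVP in the gas phase for the bromo member, 2.1 kcal/mol, is lower than that for the 4-chlorophenyl member, 3.6 kcal/mol. One doubt remains, and it concerns the method: what do the barriers look like at the level used for the geometries? The barrier in electronic energy above the reactant at its lowest located minimum at B3LYP-D3(BJ)/def2-SVP in the gas phase for the 4-chlorophenyl member, 32.0 kcal/mol, is lower than that for the bromo member, 35.2 kcal/mol.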